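What did the forecaster have in hand, and what was missing? It had the two drawn molecules, the list of bonds that change, the method and the medium. It had no energy, no length and no bond order. The naming comes first: partner A is `[CH2:1]=[N+:3]([O-:7])C1CC1`, which bears C1, N3 and O7, and partner B is `[CH2:6]=[CH:5]CC#N`, which bears C5 and C6. As drawn, N3 carries a formal positive charge, a cyclopropyl ring and a double bond to the methylene carbon C1, and O7 carries the formal negative charge. The other molecule has a terminal double bond C5-C6, with a cyanomethyl group on C5. In the product `N#CC[C@@H:5]1[CH2:6][O:7][N:3](C2CC2)[CH2:1]1` C1-C5 is a new bond and O7-C6 is a new bond, so a five-membered ring closes.

How did the forecaster get from there to a geometry? The forecaster reasoned that an unsymmetrical alkene would give two new bonds of unequal progress. It thought that the carbon-carbon bond would be the more advanced one, and that the carbon-oxygen bond would trail it. It therefore expected C1-C5 to be the shorter of the two contacts at the saddle point. The forecaster judged both guessed contacts to be a long way from the lengths of finished bonds, and it concluded that the transition state would be early.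

And the height? The forecaster argued that the cyano group, one saturated carbon away from the double bond, would neither help nor hurt much. It expected the electronic barrier of a plain terminal alkene with a simple dipole. It reasoned that joining two free molecules into one would cost entropy, and that this cost would be added to the electronic part.

Now the calculation, one question at a time. What has to be known first is where the two contacts stand at the saddle point, whose reacting atoms form a ring of five atoms in the exo arrangement. The optimised structure has C1-C5 measuring 2.12 Å at the transition state. On that distance, the forecast of 2.20 Å for C1-C5 came out 0.08 Å too long, which counts as a hit. For scale, the finished bond appears as C1-C5 measuring 1.54 Å at the product end of the path. The second contact comes out as O7-C6 measuring 2.10 Å at the transition state. The forecast of 2.35 Å for O7-C6 came out 0.25 Å too long. Its end point is O7-C6 measuring 1.44 Å at the product end of the path.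

A length alone does not tell how much bond is there. What measure is used? Here charges are IAO charges and bond orders are Wiberg bond orders in the IAO basis, at B3LYP-D3(BJ)/def2-SVP. By that measure C1-C5 has made 44% of its change in bond order at the transition state, and O7-C6 has made 40% of its change in bond order. The bonds of the old framework can be asked the same thing: the saddle point shows a bond order of 1.34 for C1-N3, a bond order of 1.49 for C5-C6 and a bond order of 1.22 for N3-O7. Averaged, the two forming bonds have made 42% of their change in bond order on average. As to where that places the saddle point along the path, the blind forecast that the transition state would be early does not hold: this is a central transition state.

What remains is the height, and a height needs a convention before it means anything: barriers are counted from the separated molecules; unless something else is named they are given in free energy (low modes after Grimme, 1 atm), in the gas phase, at ωB97M-V/def2-TZVP//B3LYP-D3(BJ)/def2-SVP. What does it cost to bend each molecule into its saddle-point form, and what comes back? In the calculation, the 14.9 kcal/mol of electronic energy to distort partner A, the 11.7 kcal/mol of electronic energy to distort partner B and the electronic interaction energy of -17.9 kcal/mol between them add up to the barrier of 8.7 kcal/mol in electronic energy above the separated molecules at B3LYP-D3(BJ)/def2-SVP in the gas phase. Where does the path end? The ring closure has a reaction energy in free energy (low modes after Grimme, 1 atm) between the separate, relaxed molecules of the two sides at ωB97M-V/def2-TZVP//B3LYP-D3(BJ)/def2-SVP in the gas phase that comes to -15.8 kcal/mol. The climb itself comes out as a barrier of 28.6 kcal/mol in free energy (low modes after Grimme, 1 atm) above the separated molecules at ωB97M-V/def2-TZVP//B3LYP-D3(BJ)/def2-SVP in the gas phase. Against this number, the blind forecast of 28.0 kcal/mol for the barrier in free energy (low modes after Grimme, 1 atm) above the separated molecules at ωB97M-V/def2-TZVP//B3LYP-D3(BJ)/def2-SVP in the gas phase came out 0.6 kcal/mol too low, which counts as a hit.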